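Student: For this step, `C[C:6]1=[C:3](C)[C@@H:9]2CC[C@H:8]1[C:4]2=[O:1]>>C[C:6]1=[CH:8]CC[CH:9]=[C:3]1C.[C-:4]#[O+:1]`, how high is the barrier, and how much does that number differ from one level of theory to the next?

Tutor: Let us begin with the drawing, before any energy. C3 and C6 are joined by a double bond, and each of them carries a methyl group. C3 is also bonded to C9, and C6 is bonded to C8. C8 and C9 each hold one hydrogen, and two methylene groups link them. These six carbons, C3, C6, C8, C9 and the two methylene carbons, make a six-membered ring. C4 is the carbonyl carbon, with O1 on it, and it joins C8 and C9 as a one-atom bridge across that ring.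

Now read the right-hand side. C4 and O1 leave as carbon monoxide, so C9-C4 and C8-C4 both break. C9-C3 rises to a double bond, C6-C8 rises to a double bond, C4-O1 rises to a triple bond, and C3-C6 drops to a single bond. The two methyl groups stay on C3 and C6. As drawn, from left to right, this step is a cheletropic loss of carbon monoxide from a cyclic ketone to a diene.

The saddle point and the minima on both sides were optimised at B3LYP-D3(BJ)/def2-SVP, and every other level you meet here is a single point on those same structures. Two questions are open. How high does the saddle point stand at each level? And what reaction energy goes with it?

To fix the terms, unless something else is named, an energy here is an electronic energy at B3LYP-D3(BJ)/def2-SVP in the gas phase, and a barrier is counted from the reactant at its lowest located minimum. Start where the structures were made: the climb comes out as a 36.3 kcal/mol barrier in electronic energy above the reactant at its lowest located minimum at B3LYP-D3(BJ)/def2-SVP in the gas phase. For the two sides of the drawing, the calculation yields a reaction energy in electronic energy between the separate, relaxed molecules of the two sides at B3LYP-D3(BJ)/def2-SVP in the gas phase that comes to 12.9 kcal/mol. Every shift below is counted against that barrier.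

Take next the two levels whose names differ from the geometry's own in the basis set alone. The first brings a 35.0 kcal/mol barrier in electronic energy above the reactant at its lowest located minimum at B3LYP-D3(BJ)/6-31G(d)//B3LYP-D3(BJ)/def2-SVP in the gas phase. The same single points yield a reaction energy in electronic energy between the separate, relaxed molecules of the two sides at B3LYP-D3(BJ)/6-31G(d)//B3LYP-D3(BJ)/def2-SVP in the gas phase that comes to 12.9 kcal/mol. Set against B3LYP-D3(BJ)/def2-SVP, B3LYP-D3(BJ)/6-31G(d)//B3LYP-D3(BJ)/def2-SVP lowers the barrier, counted from the reactant at its lowest located minimum, by 1.3 kcal/mol, both in electronic energy in the gas phase.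

The second of the pair brings a 33.5 kcal/mol barrier in electronic energy above the reactant at its lowest located minimum at B3LYP-D3(BJ)/def2-TZVP//B3LYP-D3(BJ)/def2-SVP in the gas phase. Beside it stands a reaction energy in electronic energy between the separate, relaxed molecules of the two sides at B3LYP-D3(BJ)/def2-TZVP//B3LYP-D3(BJ)/def2-SVP in the gas phase that comes to 7.0 kcal/mol. Set against B3LYP-D3(BJ)/def2-SVP, B3LYP-D3(BJ)/def2-TZVP//B3LYP-D3(BJ)/def2-SVP lowers the barrier, counted from the reactant at its lowest located minimum, by 2.8 kcal/mol, both in electronic energy in the gas phase.

Then come the two levels that carry another functional's name and another basis set's name. The first of these brings a 37.0 kcal/mol barrier in electronic energy above the reactant at its lowest located minimum at M06-2X/6-311+G(d,p)//B3LYP-D3(BJ)/def2-SVP in the gas phase. For the two sides there is a reaction energy in electronic energy between the separate, relaxed molecules of the two sides at M06-2X/6-311+G(d,p)//B3LYP-D3(BJ)/def2-SVP in the gas phase that comes to 8.2 kcal/mol. Set against B3LYP-D3(BJ)/def2-SVP, M06-2X/6-311+G(d,p)//B3LYP-D3(BJ)/def2-SVP moves the barrier, counted from the reactant at its lowest located minimum, by 0.7 kcal/mol, which counts as about the same, both in electronic energy in the gas phase.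

The last single points bring a 41.9 kcal/mol barrier in electronic energy above the reactant at its lowest located minimum at ωB97X-D/6-311+G(d,p)//B3LYP-D3(BJ)/def2-SVP in the gas phase. With them goes a reaction energy in electronic energy between the separate, relaxed molecules of the two sides at ωB97X-D/6-311+G(d,p)//B3LYP-D3(BJ)/def2-SVP in the gas phase that comes to 12.8 kcal/mol. Set against B3LYP-D3(BJ)/def2-SVP, ωB97X-D/6-311+G(d,p)//B3LYP-D3(BJ)/def2-SVP raises the barrier, counted from the reactant at its lowest located minimum, by 5.6 kcal/mol, both in electronic energy in the gas phase.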